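`O/[CH:7]=[CH:2]/[CH2:3][CH:1]=[O:9]`

Two bonds have to break and one has to form. H7-C7 breaks and C3-C2 breaks, while O9-H7 forms. The starting molecule is `O/[CH:7]=[CH:2]/[CH2:3][CH:1]=[O:9]`, a chain in which the aldehyde carbon C1 is joined to the methylene carbon C3, and C3 to the alkene carbon C2.

What becomes of the chain once these bonds have changed? It falls into two molecules. H7 leaves C7 and ends on the aldehyde oxygen O9, which gives `[OH:9][CH:1]=[CH2:3]`. The atoms C7 and C2 stay joined and make up the other molecule, `O[C:7]#[CH:2]`.

Which bonds adjust around them? In the drawn structures C1-O9 drops to a single bond and C1-C3 rises to a double bond. C7-C2, drawn double in the starting molecule, is drawn triple in the second product.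

How are the reacting atoms arranged at the saddle point? O9, C1, C3, C2, C7 and H7 form a ring of six atoms there.

How high is the climb to that saddle point, and how does the number move when the level of theory changes? A convention comes before any answer: the level is B3LYP-D3(BJ)/def2-SVP in the gas phase and the energies are given in electronic energy, unless something else is named; a barrier is counted from the minimum at the reactant end of the path.

What does the level of the geometries itself give? The calculation gives a barrier of 78.7 kcal/mol in electronic energy above the minimum at the reactant end of the path at B3LYP-D3(BJ)/def2-SVP in the gas phase. For the two ends of the path it gives a reaction energy of 47.8 kcal/mol in electronic energy between the minima at the two ends of the path at B3LYP-D3(BJ)/def2-SVP in the gas phase.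

What does the next functional give as a single point on the same set of geometries? The calculation gives a barrier of 79.5 kcal/mol in electronic energy above the minimum at the reactant end of the path at M06-2X/def2-TZVP//B3LYP-D3(BJ)/def2-SVP in the gas phase. As for the shift, going from B3LYP-D3(BJ)/def2-SVP to M06-2X/def2-TZVP//B3LYP-D3(BJ)/def2-SVP, in electronic energy in the gas phase, moves the barrier, counted from the minimum at the reactant end of the path, by 0.8 kcal/mol, which counts as about the same. Between the ends of the path the calculation gives a reaction energy of 43.5 kcal/mol in electronic energy between the minima at the two ends of the path at M06-2X/def2-TZVP//B3LYP-D3(BJ)/def2-SVP in the gas phase.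

And the third functional? Here the calculation gives a barrier of 81.8 kcal/mol in electronic energy above the minimum at the reactant end of the path at ωB97M-V/def2-TZVP//B3LYP-D3(BJ)/def2-SVP in the gas phase, and between the ends of the path a reaction energy of 46.7 kcal/mol in electronic energy between the minima at the two ends of the path at ωB97M-V/def2-TZVP//B3LYP-D3(BJ)/def2-SVP in the gas phase. As for the shift against the level of the geometries, going from B3LYP-D3(BJ)/def2-SVP to ωB97M-V/def2-TZVP//B3LYP-D3(BJ)/def2-SVP, in electronic energy in the gas phase, raises the barrier, counted from the minimum at the reactant end of the path, by 3.1 kcal/mol.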